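As drawn, the reactant `CNC(=O)[C@H:7]([CH:5]=[CH2:3])[O:2][C:8](C)=[CH2:6]` is an ether whose oxygen O2 links two unsaturated arms. C7 carries the methylamide group and the vinyl group made of C5 and C3. C8 carries a methyl group and the methylene end C6. To reach `CNC(=O)/[CH:7]=[CH:5]/[CH2:3][CH2:6][C:8](C)=[O:2]`, C6-C3 forms and O2-C7 breaks. C8-O2 rises to a double bond and C7-C5 rises to a double bond. C6-C8 drops to a single bond and C5-C3 drops to a single bond. The reacting atoms form a ring of six at the transition state, a chair.

The forecaster reasoned that the methyl group on C8 should help the end that becomes a carbonyl group. It reasoned that the amide should steady the allyl part while the link to oxygen gives way. Both groups were expected to bring the barrier under that of the unsubstituted parent. The forecaster expected a strongly negative reaction energy, because a ketone would form and the remaining alkene would end up conjugated with the amide.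

A convention comes before any energy: barriers are counted from the reactant at its lowest located minimum; unless something else is named they are given in electronic energy, in the gas phase, at ωB97M-V/def2-TZVP//B3LYP-D3(BJ)/def2-SVP. For the reaction energy, the blind forecast of -21.0 kcal/mol for the reaction energy in electronic energy between the separate, relaxed molecules of the two sides at ωB97M-V/def2-TZVP//B3LYP-D3(BJ)/def2-SVP in the gas phase lies 0.9 kcal/mol under the calculated value and counts as a hit. The calculation finds a barrier in electronic energy above the reactant at its lowest located minimum at ωB97M-V/def2-TZVP//B3LYP-D3(BJ)/def2-SVP in the gas phase that comes to 31.9 kcal/mol. The blind forecast of 26.5 kcal/mol for the barrier in electronic energy above the reactant at its lowest located minimum at ωB97M-V/def2-TZVP//B3LYP-D3(BJ)/def2-SVP in the gas phase lies 5.4 kcal/mol under the calculated value.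

The same saddle point can be quoted in several kinds of energy. With the vibrational ground level included, going from electronic energy to electronic energy with zero-point energy at B3LYP-D3(BJ)/def2-SVP in the gas phase lowers the barrier, counted from the reactant at its lowest located minimum, by 1.3 kcal/mol. One step on, going from electronic energy to enthalpy at B3LYP-D3(BJ)/def2-SVP in the gas phase lowers the barrier, counted from the reactant at its lowest located minimum, by 1.6 kcal/mol. The free energy of activation is the difference in free energy between the saddle point and the reactant, thermal and entropic terms included. In that kind the result is a barrier in free energy (harmonic, 1 atm) above the reactant at its lowest located minimum at ωB97M-V/def2-TZVP//B3LYP-D3(BJ)/def2-SVP in the gas phase that comes to 31.3 kcal/mol. Treating the low modes differently yields a barrier in free energy (low modes after Grimme, 1 atm) above the reactant at its lowest located minimum at ωB97M-V/def2-TZVP//B3LYP-D3(BJ)/def2-SVP in the gas phase that comes to 31.0 kcal/mol. With the other standard state the step has a barrier in free energy (low modes after Grimme, 1 M) above the reactant at its lowest located minimum at ωB97M-V/def2-TZVP//B3LYP-D3(BJ)/def2-SVP in the gas phase that comes to 31.0 kcal/mol.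

There remains the level of theory: on the geometries optimised at B3LYP-D3(BJ)/def2-SVP, the saddle point's and those of the minima on both sides, the barrier in electronic energy above the reactant at its lowest located minimum in the gas phase comes to 26.0 kcal/mol at B3LYP-D3(BJ)/def2-SVP, 24.5 kcal/mol at B3LYP-D3(BJ)/def2-TZVP, 32.0 kcal/mol at M06-2X/6-311+G(d,p), 33.1 kcal/mol at M06-2X/def2-TZVP and 31.9 kcal/mol at ωB97M-V/def2-TZVP. Against the geometry's own level, going from B3LYP-D3(BJ)/def2-SVP to B3LYP-D3(BJ)/def2-TZVP//B3LYP-D3(BJ)/def2-SVP, in electronic energy in the gas phase, lowers the barrier, counted from the reactant at its lowest located minimum, by 1.5 kcal/mol. With another functional, going from B3LYP-D3(BJ)/def2-SVP to M06-2X/def2-TZVP//B3LYP-D3(BJ)/def2-SVP, in electronic energy in the gas phase, raises the barrier, counted from the reactant at its lowest located minimum, by 7.1 kcal/mol.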